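I begin with what the forecaster could see. It could see the two structures, the bonds that change, the level, the medium and what was asked. It could see no number of the calculation. I read the structures first, and I commit to each step before I move on.

Here is the step as drawn: `C/[N:9]=[N+:7](\C)[N-:6]c1ccccc1.CO[C:8]#[CH:5]>>CO[C:8]1=[CH:5][N:9](C)[N:7](C)[N:6]1c1ccccc1`. The step drawn here, read from left to right, is a 1,3-dipolar cycloaddition of an azimine to an alkyne. Partner A is `C/[N:9]=[N+:7](\C)[N-:6]c1ccccc1`, which bears N6, N7 and N9, and partner B is `[CH:5]#[C:8]OC`, which bears C5 and C8.

Partner A first. N9 bears a methyl group and is drawn double to N7. N7 carries the positive charge and a second methyl group. N6 carries the negative charge and the phenyl group. That makes a chain of three nitrogens.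

Partner B is short. C8 bears the methoxy group. C5 is the terminal carbon and bears one hydrogen. C5-C8 is drawn as a triple bond.

Now the right-hand side. Two bonds form: N9-C5 and N6-C8. The drawn product holds a ring of five atoms: N9, N7, N6, C8 and C5. C5-C8 is drawn double there. N9-N7 drops to a single bond.

I follow the forecaster now, starting with the two new bonds. The forecaster reasoned that C5 was an open terminal carbon and that the methyl group on N9 was small. It expected N9-C5 to be the more advanced bond. It expected N6-C8 to trail, with N6 shielded by the phenyl group and C8 carrying the methoxy group.

Then the barrier. The forecaster thought both partners electron-rich, so the frontier orbital match should be only moderate. The forecaster argued that the charge-separated dipole should be reactive all the same. It judged the barrier from those two points.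

Then the position of the transition state. The forecaster pictured both forming bonds still long at that point. It pictured the alkyne only partly bent. It pictured the dipole starting to lose its delocalization. The forecaster concluded that the transition state would be central.

Now the calculation. The path runs in one stage. I take the geometry first. The optimised structure has N9-C5 at 2.10 Å at the transition state. The forecast of 2.15 Å for N9-C5 was 0.05 Å too long, which counts as a hit. Its other new bond appears as N6-C8 at 2.22 Å. The forecast of 2.45 Å for N6-C8 was 0.23 Å too long. In the closed ring the calculation has N9-C5 at 1.42 Å at the product end of the path and N6-C8 at 1.43 Å.

Energies are next. What follows is electronic energy at ωB97M-V/def2-TZVP on geometries from B3LYP-D3(BJ)/def2-SVP in the gas phase wherever nothing else is named, with each barrier counted from the separated molecules. I look at the whole step before the climb. It comes with a reaction energy of -74.0 kcal/mol in electronic energy between the separate, relaxed molecules of the two sides at ωB97M-V/def2-TZVP//B3LYP-D3(BJ)/def2-SVP in the gas phase.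

Now I take the climb apart into two costs and one attraction. The 9.0 kcal/mol of electronic energy to distort partner A, the 13.0 kcal/mol of electronic energy to distort partner B and the electronic interaction energy of -14.4 kcal/mol between them add up to the barrier of 7.6 kcal/mol in electronic energy above the separated molecules at B3LYP-D3(BJ)/def2-SVP in the gas phase. Set side by side, the electronic distortion energy of partner A at B3LYP-D3(BJ)/def2-SVP in the gas phase, 9.0 kcal/mol, is smaller than that of partner B, 13.0 kcal/mol.

What does a continuum medium do to this barrier? Going from the gas phase to the SMD (solvation model based on density) continuum model of acetonitrile at B3LYP-D3(BJ)/def2-SVP, in electronic energy, raises the barrier, counted from the separated molecules, by 4.8 kcal/mol. Then the second medium. Going from the gas phase to the SMD (solvation model based on density) continuum model of toluene at B3LYP-D3(BJ)/def2-SVP, in electronic energy, raises the barrier, counted from the separated molecules, by 1.7 kcal/mol.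

Back to the isolated molecules, and to the height of the barrier across the levels. Keeping the structures of the saddle point and of the minima on both sides as B3LYP-D3(BJ)/def2-SVP gave them, the barrier in electronic energy above the separated molecules in the gas phase is 7.6 kcal/mol at B3LYP-D3(BJ)/def2-SVP, 14.3 kcal/mol at M06-2X/def2-TZVP, 13.4 kcal/mol at ωB97X-D/6-311+G(d,p), 15.7 kcal/mol at ωB97X-D/def2-TZVP and 13.3 kcal/mol at ωB97M-V/def2-TZVP. The blind forecast of 17.0 kcal/mol for the barrier in electronic energy above the separated molecules at ωB97M-V/def2-TZVP//B3LYP-D3(BJ)/def2-SVP in the gas phase was 3.7 kcal/mol too high.

One question remains, and it needs a yardstick for bonds. By bond order is meant the Wiberg bond order in the IAO basis, by charge the IAO charge, at B3LYP-D3(BJ)/def2-SVP. How far have the bonds come? The forming bonds carry an N9-C5 bond order of 0.35 at the transition state and an N6-C8 bond order of 0.29. The old framework of the two partners has an N9-N7 bond order of 1.34, a C5-C8 bond order of 2.38 and an N7-N6 bond order of 1.23.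

I turn those into progress. N9-C5 has made 34% of its change in bond order. N6-C8 has made 29% of its change in bond order. The two forming bonds have made 31% of their change in bond order on average. The pair shows a synchronicity of 0.93 at the transition state.

Where on the path does this place the saddle point? The blind forecast that the transition state would be central does not hold: this is an early transition state.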